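For the step `[C@]1(c2cc(c([c:9]c2OC[CH:8]=[CH2:6])Cl)Cl)(c2c(cc(C(F)(F)F)cc2)NC1=O)O>>O1c2c([C@@]3(c4c(NC3=O)cc(cc4)C(F)(F)F)O)cc(Cl)c(Cl)[c:9]2[CH2:6][CH:8]C1`, how far apart do C6 and C9 stand at the saddle point, and how high does the barrier lie?

C9 is the radical carbon of the benzene ring. One ring neighbour of C9 carries a chlorine, and the other carries the ether oxygen of the allyl group. C6 is the terminal methylene carbon of that allyl group, and it is double-bonded to C8, which carries the chain to the oxygen. As drawn, the step is an attack of an aryl radical on an allyl group that makes a six-membered ring. The bond C6-C9 forms, C6-C8 turns into a single bond, and the product carries its radical on C8.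

The forecaster reasoned that an aryl radical should add easily to a terminal alkene. It expected an early transition state with a long forming bond. The forecaster judged that the tether should add to the barrier, since closing the ring gives up rotational freedom in the allyl ether. It expected the tether to tighten the forming bond slightly.

For the alkene bond the computation returns C6-C8 at 1.32 Å at the path's start and C6-C8 at 1.34 Å at the transition state. The same structure has C6-C9 of length 2.37 Å at the saddle point. The guess of 2.32 Å for C6-C9 is 0.05 Å shorter than the calculated value. On the product side the two bonds appear as C6-C9 at 1.51 Å at the end of the path and C6-C8 at 1.49 Å at the product end.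

Now the energies. Both geometries and energies were taken from OrbMol v2, a neural network potential. The scale is gas-phase electronic energy, from the minimum on the reactant side. The ring closure has a 3.1 kcal/mol barrier. The blind forecast of 7.5 kcal/mol for the barrier lies 4.4 kcal/mol over the calculated value. For the step as a whole the calculation gives a reaction energy of -41.1 kcal/mol, between the path's two minima. The path started from a single initial conformer. The potential was trained to match ωB97M-V/def2-TZVPD.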